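`CCC[CH2:4][C:9]Cl`

Chlorine sits directly on one reacting carbon, C9, and a propyl chain sits on the other, C4, with C4 and C9 joined to each other: `CCC[CH2:4][C:9]Cl>>CCC/[CH:4]=[CH:9]\Cl`. The step drawn here, read from left to right, is a 1,2-shift of hydrogen in a singlet carbene.

The reactant, `CCC[CH2:4][C:9]Cl`, is a chain of five carbons ending in C9. As drawn, C9 carries two groups, the chlorine and the rest of the chain, and it has no hydrogen of its own. C4 is a methylene carbon: it bears two hydrogens, H4 and one unnamed hydrogen, and beyond those the propyl chain and C9. Seen from C9, the two substituents are a chlorine and a butyl chain, and C4 is the carbon of that chain next door. The three carbons of the propyl chain keep the same neighbours on both sides of the arrow. The chlorine stays on C9, and the unnamed hydrogen stays on C4. Both sides are neutral, neither holds a ring, and the carbon skeleton stays one unbranched chain.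

The change is confined to C4, C9 and H4. The H4-C4 bond breaks. The H4-C9 bond forms. The C4-C9 bond rises to a double bond. What is new in the product, `CCC/[CH:4]=[CH:9]\Cl`, is that double bond: C9 now bears the chlorine and the former H4, C4 bears one hydrogen and the propyl chain, and the drawing has the propyl chain and the chlorine cis across it.

Electronic energies in the gas phase, barriers from the reactant at its lowest located minimum; both levels on geometries from B3LYP-D3(BJ)/def2-SVP. This step's barrier reads 8.5 kcal/mol at B3LYP-D3(BJ)/def2-SVP and 7.9 kcal/mol at ωB97M-V/def2-TZVP, a move by -0.6 kcal/mol. In its class, 117 steps computed alike, the same change comes to +0.8 kcal/mol in the median and to between -0.7 kcal/mol and +2.2 kcal/mol in eight of ten: this step lies inside that span. A next step of this class computed alike: its barrier at B3LYP-D3(BJ)/def2-SVP plus the class's median, give or take 1.5 kcal/mol, is what to expect at ωB97M-V/def2-TZVP: it held in eight of ten or more of these steps. On this step itself 8.5 kcal/mol with the median added gives 9.3 kcal/mol, 1.4 kcal/mol from the 7.9 kcal/mol at ωB97M-V/def2-TZVP: within that allowance; with nothing added the two barriers lie 0.6 kcal/mol apart; this step is itself among the 117 steps counted.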